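`[BH3-:6][NH3+:3].C1COC([CH:7]=[O:9])O1`

Two bonds have to be made, H3-O9 and H6-C7, and two have to be broken, H3-N3 and B6-H6, and the drawn reaction places all four: `[BH3-:6][NH3+:3].C1COC([CH:7]=[O:9])O1>>[BH2:6][NH2:3].C1COC([CH2:7][OH:9])O1`. As drawn, from left to right, this step is a transfer of two hydrogens from an amine borane to a carbonyl group.

The amine borane `[BH3-:6][NH3+:3]` has two heavy atoms, B6 joined to N3, with three hydrogens on each. It is drawn with a formal minus charge on B6 and a formal plus charge on N3. H6 is one of the three hydrogens on boron and H3 is one of the three on nitrogen, so the two hydrogens that move start on neighbouring atoms.

The carbonyl partner `[O:9]=[CH:7]C1OCCO1` is an aldehyde. C7 carries one hydrogen, a double bond to O9 and a single bond to a ring carbon. That ring has five members, two oxygens and three carbons, and is a dioxolane. The ring carbon joined to C7 stands between the two ring oxygens and carries one hydrogen. The other two ring carbons are methylene groups, and no bond of the ring is among those that change.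

Each moving hydrogen ends on a different atom of the carbonyl group: H3 passes from nitrogen to oxygen, and H6 passes from boron to carbon. C7-O9 drops to a single bond. What is new on the right is an alcohol: O9 bears the former H3, and C7 bears the former H6 beside its original hydrogen. On the right, B6 and N3 each bear two hydrogens, and the drawing has no formal charges.

Barriers from the complex of the two partners, in electronic energy, in the gas phase, on geometries optimised at B3LYP-D3(BJ)/def2-SVP. At B3LYP-D3(BJ)/def2-SVP the saddle point lies 7.2 kcal/mol below the separated molecules and above the complex to which they first bind, 15.1 kcal/mol below them: the barriers here count from that complex. Keep basis-set superposition in mind: with a double-zeta basis, partners that sit close use each other's basis functions, so the complex and the saddle point both come out a few kcal/mol too low relative to the separated molecules. Between B3LYP-D3(BJ)/def2-SVP and B3LYP-D3(BJ)/def2-TZVP this step's barrier moves by +1.3 kcal/mol: from 7.9 kcal/mol to 9.2 kcal/mol. Of its class 155 steps are computed alike: for them that move has a median of +1.4 kcal/mol, and eight of ten lie between +0.7 kcal/mol and +1.9 kcal/mol: this step lies inside that span. For a next step of this class computed alike: add the class's median to the barrier at B3LYP-D3(BJ)/def2-SVP and allow for 0.7 kcal/mol: in eight of ten or more of these steps the sum lay that near the barrier at B3LYP-D3(BJ)/def2-TZVP. For this step the sum is 9.3 kcal/mol and the barrier at B3LYP-D3(BJ)/def2-TZVP 9.2 kcal/mol: 0.1 kcal/mol apart, within the allowance; with nothing added the two barriers lie 1.3 kcal/mol apart; this step is itself among the 155 steps counted.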